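What can be read off the drawings alone? The first partner, `N[CH2:5][OH:3]`, has one carbon, C5, which carries an amino group, the hydrogen H5 and the hydroxyl oxygen O3 with its hydrogen H3. The second partner, `C[NH:8][N:2]=[O:6]`, has a nitroso group, N2 doubly bonded to O6, and N2 is tied to N8, which bears a methyl group. The products are `NC=O` and `CNNO`. Written with labels, the step is `N[CH2:5][OH:3].C[NH:8][N:2]=[O:6]>>N[CH:5]=[O:3].C[NH:8][NH:2][OH:6]`.

Which bonds must change? C5-H5 breaks and O3-H3 breaks. H5-N2 forms and H3-O6 forms. C5-O3 rises to a double bond, and N2-O6 drops to a single bond. The atoms C5, H5, N2, O6, H3 and O3 make a ring of six atoms at the transition state, so both hydrogens travel within one ring.

What would somebody say who had only these drawings? The forecaster reasoned that the two hydrogens are unequal. It thought that H3, coming off an oxygen, could cross to O6 at small cost. The forecaster judged the loss of H5 from carbon to be the expensive part of the step. It therefore expected the transfer of H3 to run ahead of the carbon-hydrogen cleavage, and it expected the path to fall into two stages. The forecaster argued that the amino group on C5 should steady the positive character growing there as H5 leaves. It thought, mistakenly, that the methylamino group should make N2 a fair receiver of that hydrogen; in fact that group donates its lone pair into the nitroso group and makes N2 a poorer hydride acceptor. The forecaster assumed a step running strongly downhill, with the hydrogen shift from carbon as its main work, so that the transition state should sit in the middle of the path. The forecaster also guessed a value for the barrier.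

Before any number can be weighed, two conventions have to be known. On energies, what follows is electronic energy at B3LYP-D3(BJ)/def2-SVP in the gas phase wherever nothing else is named, with each barrier counted from the complex of the two partners. On bonds, bond orders are Wiberg bond orders in the IAO basis and charges are IAO charges.

Where do the four bonds to hydrogen stand in the opening part of the stretch, and what has been paid there? The calculation gives a point for that: 25% into the stretch of the path in which the bonds change, the electronic energy at B3LYP-D3(BJ)/def2-SVP in the gas phase stands at 23.7 kcal/mol above the complex of the two partners; H5-N2 is 1.79 Å long (bond order 0.08), H3-O6 is 1.67 Å long (0.10), C5-H5 is 1.11 Å long (0.86), O3-H3 is 0.98 Å long (0.77).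

How high is the top? The calculation gives a barrier of 40.0 kcal/mol in electronic energy above the complex of the two partners at B3LYP-D3(BJ)/def2-SVP in the gas phase. On the same geometry the second method gives a barrier of 47.0 kcal/mol in electronic energy above the complex of the two partners at ωB97M-V/def2-TZVP//B3LYP-D3(BJ)/def2-SVP in the gas phase. On the height: the blind forecast of 27.0 kcal/mol for the barrier in electronic energy above the complex of the two partners at B3LYP-D3(BJ)/def2-SVP in the gas phase came out 13.0 kcal/mol too low.

Where on the path is that top? According to the calculation, the transition state lies at 59% of the stretch of the path in which the bonds change. On its position: the blind forecast that the transition state would be central holds: judged by how far the bond changes have come, the transition state is central.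

How do the two hydrogens compare at that top? The bond orders say that C5-H5 is further along than H3-O6 at the transition state. They also say that at the transition state, H5-N2 is further along than O3-H3.

Can a sequence along the whole path be read from the midpoints of change? For the hydrogen leaving carbon, C5-H5 reaches half of its change at 57% of the stretch of the path in which the bonds change. For the hydrogen arriving at oxygen, H3-O6 reaches half of its change at 62% of that stretch. On the sequence: the blind forecast that H3-O6 would change before C5-H5 along the path has the numbers leaning against it: they put C5-H5 ahead, though not by enough on every measure for a firm call.

What is there to look at beyond the top? The same four bonds once more, and the energy beside them: 76% into the stretch of the path in which the bonds change, the electronic energy at B3LYP-D3(BJ)/def2-SVP in the gas phase stands at 20.6 kcal/mol above the complex of the two partners; H5-N2 is 1.03 Å long (bond order 0.84), H3-O6 is 0.99 Å long (0.70), C5-H5 is 1.76 Å long (0.07), O3-H3 is 1.47 Å long (0.17).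

One question remains, that of the form of the path as a whole. On the shape: the blind forecast that the path would run in two stages does not hold: the path has a single stage.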